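Look at the reactant with me, `[H]/N=C(N)\[C:3](=N/[H])[C:2](=[O:6])[NH:4]N`, and read what sits around the reacting atoms. C2 is a carbonyl carbon, double-bonded to O6. On one side it holds C3, an imine carbon that also carries an amidine group. On the other side it holds N4, a nitrogen with one hydrogen and a terminal amino group. So C2 is the bridge between C3 and N4.

Now look at the products, `[O+:6]#[C-:2]` and `[H]/N=C(N)\[C:3](=N/[H])[NH:4]N`. What has to change? C2-C3 breaks, N4-C2 breaks, and C2 departs with O6 as carbon monoxide. N4-C3 forms, so the nitrogen is bonded directly to the imine carbon in the product. Three reacting atoms, C2, C3 and N4, make a ring of three at the saddle point.

That leaves you with questions. How long are the three sides of that ring? How far has each bond changed? How high is the barrier for squeezing out the bridging carbon?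

Take the geometry to begin with. The calculation gives lengths of 1.67 Å for N4-C3 and 1.68 Å for C2-C3 and 1.67 Å for N4-C2 at the transition state.

Before we speak of how far the bonds have changed, one definition: by bond order is meant the Wiberg bond order in the IAO basis, by charge the IAO charge, at B3LYP-D3(BJ)/def2-SVP on the data set's geometries. Which of the two breaking bonds has changed by the greater share? The calculation finds that N4-C2 is further along than C2-C3 at the transition state. In figures, N4-C2 has made 47% of its change in bond order at the transition state, and C2-C3 has made 29% of its change in bond order. And the new bond? Here N4-C3 has made 54% of its change in bond order. What of the carbonyl bond that leaves with C2? The calculation gives a bond order of 2.03 for C2-O6. Where does the saddle point stand between the two sides? By these shares, the transition state is central.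

Now you need energies, and a convention for them: energies are given in electronic energy at B3LYP-D3/TZVP in the gas phase, unless something else is named, and a barrier is counted from the reactant as the data set optimised it on its own. The saddle point and the energies, at B3LYP-D3/TZVP, come from the RGD1 data set, which assigned the saddle point to this reaction with a trained classifier and reports no path followed from it at a DFT level; ours, on the data set's geometries, are the bond orders and charges, at B3LYP-D3(BJ)/def2-SVP.

How high is the climb? The calculation gives a barrier of 85.1 kcal/mol in electronic energy at B3LYP-D3/TZVP in the gas phase (above the reactant as the data set optimised it on its own). How do the two sides compare? The calculation gives a reaction energy in electronic energy at B3LYP-D3/TZVP in the gas phase (between the molecules of the two sides, each as the data set optimised it on its own) that comes to 13.9 kcal/mol. And for the way back, with carbon monoxide inserted between C3 and N4? For that direction the calculation gives a 71.1 kcal/mol reverse barrier in electronic energy at B3LYP-D3/TZVP in the gas phase (above the separate products, each as the data set optimised it on its own).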